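Look at the drawing before anything else: `C=[C:7](O)[C:8](=C)/[C:1](O)=[N:3]\C>>C=[C:7](O)[N:3](C)[C:1](O)=[C:8]=C`. What sits on the reacting atoms? C7 carries a hydroxyl group and a terminal methylene, and in the reactant it is bonded to C8. C8 bears a methylene of its own, by a double bond, and is bonded to C1. C1 holds a second hydroxyl group and is doubly bonded to N3, which carries a methyl group.

Which bonds have to change? Compare the reactant `C=[C:7](O)[C:8](=C)/[C:1](O)=[N:3]\C` with the product `C=[C:8]=[C:1](O)[N:3](C)[C:7](=C)O`. C7-C8 breaks. C7-N3 forms. C1-C8 rises to a double bond, so in the product C8 has two cumulated double bonds. C1-N3 drops to a single bond. The four reacting atoms C7, C8, C1 and N3 make up a four-membered ring at the transition state.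

What would you say with the structures alone in front of you? A forecaster who saw no number tried it. The forecaster reasoned that a carbon group shifting between the two ends of a three-atom unit has no easy orbital match, so it expected both partial bonds to be long and the barrier to be high. It thought that the two hydroxyl groups would give electrons and that the nitrogen lone pair would help, which should take something off the barrier. The forecaster argued that the cumulated double bonds in the product cost energy, so the product should lie above the reactant and the saddle point should come late. From that lateness it expected C7-N3 to be the further developed of the two bonds. It also guessed that C7-N3 would be the shorter one, since the forecaster judged a carbon-nitrogen bond to be intrinsically shorter.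

Now the transition state itself. How long are the two bonds there? The calculation gives C7-N3 at 1.52 Å and C7-C8 at 1.87 Å at the transition state. On the forming bond: the forecast of 1.95 Å for C7-N3 was 0.43 Å too long. On the breaking bond: the forecast of 2.15 Å for C7-C8 was 0.28 Å too long.

How far has each bond come? A word on terms: by bond order is meant the Wiberg bond order in the IAO basis, by charge the IAO charge, at B3LYP-D3(BJ)/def2-SVP on the data set's geometries. The calculation finds C7-N3 with a bond order of 0.84 at the transition state and C7-C8 with a bond order of 0.55. In shares of the change, C7-N3 has made 77% of its change in bond order, and C7-C8 has made 45% of its change in bond order. On the two changing bonds: the blind forecast that C7-N3 would be further along than C7-C8 at the transition state holds: C7-N3 is further along than C7-C8 at the transition state. The other two ring bonds appear as C1-C8 with a bond order of 1.20 at the transition state and C1-N3 with a bond order of 1.39. Which side does this picture stand near? By the calculation, the saddle point is late.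

Only now do you need energies, and you need their convention: the level is B3LYP-D3/TZVP in the gas phase and the energies are given in electronic energy, unless something else is named; a barrier is counted from the reactant as the data set optimised it on its own. The RGD1 data set gives the energies, at B3LYP-D3/TZVP; ours, on the set's geometries, are the bond orders and charges, at B3LYP-D3(BJ)/def2-SVP; the set assigned the saddle point to this reaction with a trained classifier, and it reports no path followed from it at a DFT level. How high is the climb? The calculation gives a barrier of 78.0 kcal/mol in electronic energy at B3LYP-D3/TZVP in the gas phase (above the reactant as the data set optimised it on its own). On that height: the blind forecast of 42.0 kcal/mol for the barrier in electronic energy at B3LYP-D3/TZVP in the gas phase (above the reactant as the data set optimised it on its own) was 36.0 kcal/mol too low. How do the two sides compare? The calculation gives a reaction energy of 28.8 kcal/mol in electronic energy at B3LYP-D3/TZVP in the gas phase (between the molecules of the two sides, each as the data set optimised it on its own). And the way back? For it the calculation gives a reverse barrier of 49.2 kcal/mol in electronic energy at B3LYP-D3/TZVP in the gas phase (above the product as the data set optimised it on its own).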